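`C[CH2:5][CH2:3]/[C:4](N)=[NH+:6]\[CH2-:8]`

Student: In this rearrangement, which bonds change, and what does the saddle point look like?

Tutor: Look at the ring of five atoms in which everything happens: C8, N6, C4, C3 and C5. The whole step is `C[CH2:5][CH2:3]/[C:4](N)=[NH+:6]\[CH2-:8]>>C[CH2:5][CH2:8][NH:6][C:4](N)=[CH2:3]`. In the reactant `[CH2-:8]/[NH+:6]=[C:4](/N)[CH2:3][CH2:5]C`, C8 is a terminal methylene carbon with a formal negative charge, bonded to N6, which carries the formal positive charge and is drawn with a double bond to C4. C4 also bears an amino group and the propyl chain, whose carbon next to C4 is C3; C5 comes next and holds the terminal methyl group. In the product `[CH2:3]=[C:4](N)[NH:6][CH2:8][CH2:5]C`, C5 is bonded to C8, and C3 is a terminal methylene carbon.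

Two bonds are therefore at stake. C8-C5 forms. C5-C3 breaks. The ethyl group built on C5 sits on C3 in the reactant and on C8 in the product. Beside that, C4-C3 rises to a double bond and C4-N6 drops to a single bond.

How far is C5 from its two partners at the saddle point? In the calculated geometry, C8-C5 at the transition state, 2.54 Å, is longer than C5-C3, 2.33 Å.

How much bonding does C5 keep at such distances? A word on definitions comes in here: the charges are IAO charges and the bond orders are of Wiberg's kind, in the IAO basis, at B3LYP-D3(BJ)/def2-SVP on the data set's geometries. The calculation finds C8-C5 with a bond order of 0.43 at the transition state and C5-C3 with a bond order of 0.43. On how far each has come: C8-C5 has made 42% of its change in bond order, and C5-C3 has made 57% of its change in bond order. What about the two bonds of the frame? There the calculation gives C8-N6 with a bond order of 1.28 and C4-C3 with a bond order of 1.46.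

Where does the negative charge drawn on C8 sit when C5 hangs between two carbons? The calculation assigns a charge of -0.30 e on C8, a charge of -0.31 e on C5 and a charge of -0.34 e on C3.

Does the saddle point look like the reactant or like the product? By the calculation, on average the two forming and breaking bonds stand at 49% of their change in bond order at the transition state, and the saddle point is central.

Now the energies, and with them the conventions: the level is B3LYP-D3/TZVP in the gas phase and the energies are given in electronic energy, unless something else is named; a barrier is counted from the reactant as the data set optimised it on its own. The saddle point and the energies, at B3LYP-D3/TZVP, come from the RGD1 data set, which assigned the saddle point to this reaction with a trained classifier and reports no path followed from it at a DFT level; ours, on the data set's geometries, are the bond orders and charges, at B3LYP-D3(BJ)/def2-SVP.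

How high is the climb? The calculation gives a barrier in electronic energy at B3LYP-D3/TZVP in the gas phase (above the reactant as the data set optimised it on its own) that comes to 47.1 kcal/mol. How do the two sides compare? The calculation gives a reaction energy of -34.0 kcal/mol in electronic energy at B3LYP-D3/TZVP in the gas phase (between the molecules of the two sides, each as the data set optimised it on its own). And the way back? For that direction the calculation gives an 81.1 kcal/mol reverse barrier in electronic energy at B3LYP-D3/TZVP in the gas phase (above the product as the data set optimised it on its own).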